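Start from the structures: `[N-:6]=[N+:3]=[O:5].Fc1ccc(C[C:2]#[CH:9])cc1>>Fc1ccc(C[c:2]2[n:6][n:3][o:5][cH:9]2)cc1`. The forecaster judged the linear chain of N6, N3 and O5 to be a weak dipole.

The step drawn here, read from left to right, is a 1,3-dipolar cycloaddition of nitrous oxide to an alkyne. Partner A is `[N-:6]=[N+:3]=[O:5]`, which bears N3, O5 and N6, and partner B is `[CH:9]#[C:2]Cc1ccc(F)cc1`, which bears C2 and C9. Two bonds must form, O5-C9 and N6-C2, and they close a five-membered ring made of C2, C9 and the three atoms of the chain. C2 carries the methylene group with the fluorophenyl ring, and C9 carries a hydrogen.

How high should the climb be? The forecaster thought the linear dipole very stable and expected it to need considerable bending at a large cost. It reasoned that the frontier orbitals of the dipole would be low-lying and poorly matched to a simple alkyne. The forecaster argued that the methylene group would insulate the fluorophenyl ring, so that the substituent would neither activate nor strongly hinder the alkyne. From this the forecaster inferred a figure for the barrier.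

Which forming bond should be the shorter at the transition state? The forecaster reasoned that N6 would be the more nucleophilic end of the dipole, probably mistakenly, since in nitrous oxide that end is usually taken to be the oxygen. It expected N6-C2 to be the shorter forming bond and O5-C9 the longer one.

What should the transition state look like? The forecaster expected it to be central, neither early nor late. It reasoned that the reaction would be exothermic but not hugely so, and that the dipole would already have to be substantially bent.

What does the calculation make of this step? Energies are given in electronic energy at ωB97M-V/def2-TZVP//B3LYP-D3(BJ)/def2-SVP in the gas phase and a barrier is counted from the complex of the two partners, unless something else is named. The path runs in one stage, and the saddle point carries a single imaginary frequency of 487i cm-1.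

What do the two partners pay to reach that saddle point? The electronic distortion energy of partner A at B3LYP-D3(BJ)/def2-SVP in the gas phase, 30.2 kcal/mol, is larger than that of partner B, 8.7 kcal/mol. The 30.2 kcal/mol of electronic energy to distort partner A, the 8.7 kcal/mol of electronic energy to distort partner B and the electronic interaction energy of -16.0 kcal/mol between them add up to the barrier of 22.9 kcal/mol in electronic energy above the separated molecules at B3LYP-D3(BJ)/def2-SVP in the gas phase.

Which pair of frontier orbitals lies closer? The gap from the HOMO of partner B to the LUMO of partner A at B3LYP-D3(BJ)/def2-SVP, 6.3 eV, is smaller than the gap from the HOMO of partner A to the LUMO of partner B at B3LYP-D3(BJ)/def2-SVP, 8.7 eV.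

How high is the climb on the home scale of this text? The step faces a barrier of 31.4 kcal/mol at ωB97M-V/def2-TZVP//B3LYP-D3(BJ)/def2-SVP in the gas phase, in electronic energy, above the complex of the two partners. The blind forecast of 28.0 kcal/mol for the barrier in electronic energy above the complex of the two partners at ωB97M-V/def2-TZVP//B3LYP-D3(BJ)/def2-SVP in the gas phase proved 3.4 kcal/mol too low. The path as a whole comes with a -43.2 kcal/mol reaction energy at ωB97M-V/def2-TZVP//B3LYP-D3(BJ)/def2-SVP in the gas phase, in electronic energy, between the minima at the two ends of the path.

Next comes the geometry of the saddle point. The optimised structure has N6-C2 measuring 2.05 Å at the transition state. The forecast of 2.05 Å for N6-C2 proved exactly right, which counts as a hit. The bond on the oxygen side shows O5-C9 measuring 2.12 Å. The forecast of 2.25 Å for O5-C9 proved 0.13 Å too long, which counts as a hit. For comparison, the finished ring has N6-C2 measuring 1.38 Å at the product end of the path and O5-C9 measuring 1.33 Å. The motion across the saddle point is shared out as well: N6-C2 makes up 57% of the stretching of the two forming bonds in the imaginary mode, and O5-C9 makes up 43% of the stretching of the two forming bonds in the imaginary mode.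

How much of each new bond exists at the saddle point? The charges are IAO charges and the bond orders are of Wiberg's kind, in the IAO basis, at B3LYP-D3(BJ)/def2-SVP. The calculation finds an N6-C2 bond order of 0.36 at the transition state and an O5-C9 bond order of 0.30. Inside the partners stand an O5-N3 bond order of 1.43, an N3-N6 bond order of 2.13 and a C9-C2 bond order of 2.48. N6-C2 has covered 30% of the way to its product bond order, and O5-C9 has covered 25% of the way to its product bond order. On average the two forming bonds stand at 27% of their change in bond order. The blind forecast that the transition state would be central does not hold: the transition state is early.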